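Student: As this ring closes, which of the two molecules hands electrons to the other, and at what cost?

Tutor: Let us read the drawing before we touch any energy: `CS(=O)(=O)[N:9]=[N+:5]=[N-:6].c1cncc([C:7]#[CH:1])c1>>CS(=O)(=O)[n:9]1[n:5][n:6][cH:1][c:7]1-c1cccnc1`. As drawn, from left to right, this step is a 1,3-dipolar cycloaddition of an azide to an alkyne. Partner A is `CS(=O)(=O)[N:9]=[N+:5]=[N-:6]`, which bears N5, N6 and N9, and partner B is `[CH:1]#[C:7]c1cccnc1`, which bears C1 and C7.

Start with what each reacting atom carries. N9 bears the sulfonyl group, whose sulfur holds a methyl group and two oxygens. N5 stands in the middle of the nitrogen chain, and N6 is its bare end. On the other side, C7 carries the pyridine ring and C1 carries a hydrogen.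

Now go to the product. It holds a new five-membered ring. Walking round it, you meet N9, N5, N6, C1 and C7. Two bonds form, N9-C7 and N6-C1, and no bond has to break. The links N5-N6 and C7-C1 stay in place, inside the ring. So the drawing tells us which nitrogen joins which carbon. It leaves open how the atoms stand at the saddle point, which way charge moves, and how high the climb is.

Take the geometry to begin with. The optimised structure has N9-C7 at 2.29 Å and N6-C1 at 2.04 Å at the transition state. The finished ring has N9-C7 measuring 1.38 Å at the product end of the path and N6-C1 measuring 1.36 Å.

Charges are IAO charges and bond orders are Wiberg bond orders in the IAO basis. With those definitions in hand, how far has each new bond come? N9-C7 stands at 18% of its change in bond order at the transition state, and N6-C1 stands at 27% of its change in bond order. The two forming bonds have made 23% of their change in bond order on average, and the transition state is early. The links inside the partners stand at a bond order of 2.10 for N5-N6 at the transition state and a bond order of 2.45 for C7-C1. Is there any intermediate along the way? In the calculation, the path has a single stage, with a synchronicity of 0.79 at the transition state.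

Now your question. Which partner gives electrons? Partner B has given up 0.09 e of charge at the transition state, and partner A has taken up 0.09 e of charge at the transition state. Two orbital gaps bear on the same direction of flow: the gap from the HOMO of partner B to the LUMO of partner A at B3LYP-D3(BJ)/def2-SVP, 4.8 eV, is smaller than the gap from the HOMO of partner A to the LUMO of partner B at B3LYP-D3(BJ)/def2-SVP, 6.8 eV.

And the cost? Energies are given in electronic energy at B3LYP-D3(BJ)/def2-SVP in the gas phase and a barrier is counted from the separated molecules, unless something else is named. The calculation gives a barrier that comes to 12.3 kcal/mol in electronic energy above the separated molecules at B3LYP-D3(BJ)/def2-SVP in the gas phase. What does bending each partner into shape take? Here, the electronic distortion energy of partner B at B3LYP-D3(BJ)/def2-SVP in the gas phase, 8.4 kcal/mol, is smaller than that of partner A, 23.0 kcal/mol. Against this bending stands an electronic interaction energy of -19.2 kcal/mol between the two distorted partners at the transition state at B3LYP-D3(BJ)/def2-SVP in the gas phase.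

Where does the step end? The ring closes with a -67.0 kcal/mol reaction energy in electronic energy between the separate, relaxed molecules of the two sides at B3LYP-D3(BJ)/def2-SVP in the gas phase. With the geometries unchanged, a better level, ωB97M-V/def2-TZVP, gives this step a barrier of 19.8 kcal/mol. For steps much like this one ωB97M-V/def2-TZVP puts the reaction energy about 4 kcal/mol higher than B3LYP-D3(BJ)/def2-SVP does, which would make it about -63 kcal/mol for this step.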